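`CC(C)[CH:7]=[C:2]=O.Fc1cc(F)cc([CH:5]=[O:3])c1`

The single change between the two structures is the group on C7: isopropyl in `CC(C)[CH:7]=[C:2]=O`, fluoro in `O=[C:2]=[CH:7]F`. Both react with the same aldehyde, `[O:3]=[CH:5]c1cc(F)cc(F)c1`. The product of each reaction carries a four-membered ring. Two bonds form in the step, C7-C5 and C2-O3, while C7-C2 drops to a single bond and C5-O3 drops to a single bond. The varied group therefore sits directly on an atom that gains a bond. What does exchanging this one group do to the barrier? What do the transition states of the two members look like, bond by bond, and where does each step end?

Energies are given in electronic energy at ωB97M-V/def2-TZVP//B3LYP-D3(BJ)/def2-SVP in the gas phase, unless something else is named, and a barrier is counted from the separated molecules. For this pair, going from the fluoro member to the isopropyl member raises the barrier in electronic energy above the separated molecules at ωB97M-V/def2-TZVP//B3LYP-D3(BJ)/def2-SVP in the gas phase by 11.2 kcal/mol, from 11.3 kcal/mol to 22.5 kcal/mol.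

Now to the transition state of each member. The group stands on C7. The next bond to ask about is C7-C5. How long is it in each member? In the optimised structures, C7-C5 at the transition state of the fluoro member, 2.57 Å, is longer than that bond at the transition state of the isopropyl member, 2.53 Å. Turning to the other new bond, C2-O3 at the transition state of the fluoro member, 1.76 Å, is longer than that bond at the transition state of the isopropyl member, 1.66 Å.

For the next question, by bond order is meant the Wiberg bond order in the IAO basis, at B3LYP-D3(BJ)/def2-SVP. How far have the two forming bonds come? In the calculation, the mean share of their change in bond order that the two forming bonds have made at the transition state of the fluoro member, 29%, is smaller than that at the transition state of the isopropyl member, 39%. Within the isopropyl member, at the transition state of the isopropyl member, C7-C5 is less advanced than C2-O3. On the position along the path, the transition state is early in both members. How evenly do the two bonds change? The synchronicity at the transition state of the fluoro member, 0.63, and that at the transition state of the isopropyl member, 0.65, are about the same.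

Where does each step end? At the product side, the reaction energy in electronic energy between the separate, relaxed molecules of the two sides at ωB97M-V/def2-TZVP//B3LYP-D3(BJ)/def2-SVP in the gas phase for the isopropyl member, -33.1 kcal/mol, is higher than that for the fluoro member, -42.1 kcal/mol.

Do the barrier and the C2-O3 distance at the transition state go along with each other in this pair?

In this pair the lower barrier in electronic energy above the separated molecules at ωB97M-V/def2-TZVP//B3LYP-D3(BJ)/def2-SVP in the gas phase goes with the longer C2-O3 distance at the transition state.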